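One bond has to be made in `FC(F)(F)c1cn[c:9]([N:1]=[N+:2]=[N-:8])[n:5]c1>>FC(F)(F)c1cn[c:9]2[n:1][n:2][n:8][n:5]2c1`: N5-N8 forms, and no bond is drawn as broken. As drawn, from left to right, this step is an azide-tetrazole ring closure.

The reactant is a pyrimidine, a six-membered ring with two nitrogen atoms, N5 and an unlabelled one. Both are joined to C9, the ring carbon between them. C9 bears no hydrogen; it carries the azide chain through N1. That chain runs from N1 through N2 to N8, with a formal positive charge on N2 and a formal negative charge on N8. N1 has no formal charge, and N8, the end of the chain, is bonded to N2 alone. N5 has two neighbours in the reactant: C9 and a ring carbon that bears one hydrogen. Across the ring from C9 stands the carbon that carries the trifluoromethyl group, and a carbon with one hydrogen lies on each side of it. That group stands on none of the reacting atoms.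

The new N5-N8 bond closes a five-membered ring of C9, N1, N2, N8 and N5, four nitrogen atoms and one carbon, and the two rings share C9 and N5. N5 now bears three ring bonds, to C9, to N8 and to its ring carbon. C9-N1, drawn single in the reactant, gains double-bond character. N2-N8, drawn double in the azide chain, is a bond of the new ring. The product is drawn with no formal charge on any atom.

The geometries come from B3LYP-D3(BJ)/def2-SVP; the barriers, electronic energies in the gas phase, count from the reactant at its lowest located minimum. From B3LYP-D3(BJ)/def2-SVP to ωB97M-V/def2-TZVP this step's barrier goes from 25.4 kcal/mol to 24.4 kcal/mol: by -1.0 kcal/mol. That move has a median of -0.4 kcal/mol in its class (355 steps computed alike) and runs from -1.0 kcal/mol to +0.8 kcal/mol in eight of ten: this step lies at the lower edge of that span. The class's median move, -0.4 kcal/mol, is small: what counts on a next step of this class computed alike is the allowance: the barrier at B3LYP-D3(BJ)/def2-SVP with the median added came within 1.2 kcal/mol of the barrier at ωB97M-V/def2-TZVP in eight of ten or more of these steps. For this step the sum is 25.0 kcal/mol and the barrier at ωB97M-V/def2-TZVP 24.4 kcal/mol: 0.6 kcal/mol apart, within the allowance.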